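Start with the drawing, `c1cc[c:7]([CH-:8][O:4][CH2:9][CH:5]=[CH2:1])nc1>>c1cc[c:7]([C@H:8]([CH2:1][CH:5]=[CH2:9])[O-:4])nc1`, and note what sits on and next to the reacting atoms. On the left, C8 carries the formal negative charge and one hydrogen. Its two other neighbours are C7, a ring carbon that stands right beside the ring nitrogen, and O4, an ether oxygen. The ring has six atoms, five carbons and one nitrogen. From O4 an allyl group runs on: C9 is the methylene joined to the oxygen, C5 is the inner alkene carbon with one hydrogen, and C1 is the terminal methylene of the double bond. Trace the chain from C8 through O4, C9 and C5 to C1 and you count five atoms, with C8 and C1 at its two ends.

On the right, the same atoms appear in a new arrangement. C8 keeps its hydrogen and the ring. O4 is still attached to C8, but it is now an alkoxide oxygen and carries the formal negative charge. The new carbon neighbour of C8 is C1. The allyl group is now attached through C1, the atom that lay at the opposite end from the oxygen, and C9 has become the terminal methylene. C8 is a stereocentre in the product, with four different groups on it, and the drawing gives one configuration. Nothing leaves and nothing comes in, so reactant and product are isomers. One bond forms, one bond breaks, and the double bond shifts along the allyl unit.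

Each number in a solvent rests on single points at the gas-phase geometries, in electronic energy at B3LYP-D3(BJ)/def2-SVP, and is set against the gas phase; the barrier is counted from the minimum at the reactant end of the path; up to 0.5 kcal/mol counts as about the same. The calculation finds a barrier of 4.9 kcal/mol in the gas phase for this step. In the conductor-like model acetonitrile raises the barrier by 2.5 kcal/mol and toluene raises it by 1.4 kcal/mol. In SMD acetonitrile raises the barrier by 3.4 kcal/mol and toluene raises it by 1.6 kcal/mol. The two continuum models part most for acetonitrile: SMD gives a barrier 0.9 kcal/mol higher than the conductor-like model. By charge is meant the IAO charge. The labelled atoms are C8 with its ring neighbour C7, O4, and the three allyl carbons C9, C5 and C1; at them C1-C8 forms, C9-O4 breaks, C1-C5 drops to a single bond and C5-C9 rises to a double bond. Signs aside, the labelled atoms bear 0.13 e more charge at the transition state than at the reactant end of the path. In every 100 steps computed alike whose labelled atoms bear over 0.10 e more charge, signs aside, at the transition state, acetonitrile in the conductor-like model lowers the barrier in 64, raises it in 16 and leaves it about the same in 20: this step belongs to the 16 with the higher barrier; in SMD acetonitrile raises this step's barrier.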